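Two bonds have to be made in `FC(F)(F)[C:8]#[N+:9][S-:2].C1C[C:5](=[O:1])CCO1>>FC(F)(F)[C:8]1=[N:9][S:2][C:5]2(CCOCC2)[O:1]1`: C8-O1 and S2-C5. The step drawn here, read from left to right, is a 1,3-dipolar cycloaddition of a nitrile sulfide to a carbonyl group. The nitrile sulfide `FC(F)(F)[C:8]#[N+:9][S-:2]` contains a chain of three reacting atoms, C8, N9 and S2. C8 carries a trifluoromethyl group and is joined to N9 by a triple bond. N9 bears a formal positive charge, and S2, bonded to N9 alone, bears a formal negative charge. The ketone `[O:1]=[C:5]1CCOCC1` is a six-membered ring of five carbon atoms and one oxygen atom. C5 is its carbonyl carbon and O1 its carbonyl oxygen. On each side of C5, two methylene groups lead to the ring oxygen, which stands opposite C5 in the ring. The reaction joins the two ends of the chain to the two atoms of the carbonyl group: C8 bonds to O1, and S2 bonds to C5. No bond breaks entirely, but two bonds each give up one bond order. C8-N9, triple as drawn, becomes a double bond, and O1-C5 drops to a single bond. In the product `FC(F)(F)[C:8]1=[N:9][S:2][C:5]2(CCOCC2)[O:1]1`, a new five-membered ring runs through C8, N9, S2, C5 and O1. C5 is the spiro atom shared with the six-membered ring, and it bears O1, S2 and two methylene groups. C8 bears O1, the trifluoromethyl group and a double bond to N9. The formal charges on N9 and S2 are gone. B3LYP-D3(BJ)/def2-SVP, gas phase, for energies, geometries and harmonic frequencies alike; in this class two molecules meet at the saddle point, and both barriers count from the separated molecules. Added here is the change in zero-point energy, the energy that a molecule's vibrations keep even at absolute zero. In electronic energy 3.8 kcal/mol, with zero-point energy 4.8 kcal/mol: this reaction's correction comes to +1.0 kcal/mol. Over 42 counted reactions of the class: a median of +1.2 kcal/mol, +0.9 kcal/mol to +1.8 kcal/mol for four in five. Among these reactions a correction of +1.2 kcal/mol brought the electronic barrier to the one with zero-point energy, within a margin of 0.6 kcal/mol, in at least four cases in five. For this reaction the sum is 5.0 kcal/mol, the computed barrier 4.8 kcal/mol: a gap of 0.2 kcal/mol, inside the margin.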